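How high is the barrier of the step `[CH2:9]=[NH+:2][CH2-:5].CC(C)O[CH:3]=[C:6](C)C>>CC(C)O[C@@H:3]1[CH2:5][NH:2][CH2:9][C:6]1(C)C`, and what margin belongs on a further step of its class?

The dipole `[CH2:9]=[NH+:2][CH2-:5]` is a chain of three atoms. C9, a methylene end, is double-bonded to N2, which bears one hydrogen and the formal positive charge. C5, the other methylene end, is single-bonded to N2 and bears the formal negative charge. The alkene `CC(C)O[CH:3]=[C:6](C)C` has its double bond between C3 and C6. C3 bears one hydrogen and an isopropoxy group, attached through its oxygen, and C6 bears two methyl groups. The step drawn here, read from left to right, is a 1,3-dipolar cycloaddition of an azomethine ylide to an alkene.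

Two bonds form, C9-C6 and C5-C3, each from an end of the dipole to a carbon of the alkene. C9-N2 drops to a single bond, and C6-C3 drops to a single bond. The product `CC(C)O[C@@H:3]1[CH2:5][NH:2][CH2:9][C:6]1(C)C` has a new five-membered ring, closed by the two new bonds. Its nitrogen N2 is neutral, C3 is a stereocentre, and C6 is a quaternary carbon.

The two barriers told here count from the separated molecules; in this class two molecules meet at the saddle point; all at B3LYP-D3(BJ)/def2-SVP in the gas phase, the geometries and harmonic frequencies too. To the electronic barrier is added the change in zero-point energy, the energy that a molecule's vibrations keep even at absolute zero. +1.8 kcal/mol: that is the correction of this step, whose barrier is 2.4 kcal/mol in electronic energy and 4.2 kcal/mol with zero-point energy. In the 170 steps counted for this class the median correction is +1.5 kcal/mol, four in five from +1.1 kcal/mol to +1.9 kcal/mol; this step's correction lies inside that range. Adding 1.5 kcal/mol to the electronic barrier of each of these steps gave the one with zero-point energy to within 0.4 kcal/mol in at least four cases in five: the margin to keep. Checked on this step itself: 3.9 kcal/mol from the rule, 4.2 kcal/mol from the calculation, a distance of 0.3 kcal/mol, inside the margin.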